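How far does the barrier of this step depend on the calculation behind it, and what do I allow for on a next step of the same kind?

Let us look at which groups sit on the reacting atoms in the step as drawn: `FC(F)(F)[C:6]#[N+:5][O-:1].FC(F)(F)Oc1ccc([C:3]#[N:8])cc1>>FC(F)(F)Oc1ccc(-[c:3]2[o:1][n:5][c:6](C(F)(F)F)[n:8]2)cc1`.

The step drawn here, read from left to right, is a 1,3-dipolar cycloaddition of a nitrile oxide to a nitrile.

The left-hand molecule, `[O-:1][N+:5]#[C:6]C(F)(F)F`, offers a chain of three reacting atoms: O1, N5 and C6. O1 is the terminal oxygen and carries the formal negative charge. N5 carries the formal positive charge and is joined to C6 by a triple bond. C6 bears the trifluoromethyl group, the one substituent on this chain.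

The partner, `[N:8]#[C:3]c1ccc(OC(F)(F)F)cc1`, offers its cyano group, with C3 triple-bonded to N8. C3 is attached to a benzene ring, and para to it on that ring stands a trifluoromethoxy group, bonded to the ring through its oxygen. N8 is a terminal atom and bears no substituent.

Two bonds must form to join these molecules. C6-N8 links the carbon that bears the trifluoromethyl group to the cyano nitrogen, and O1-C3 links the terminal oxygen to the cyano carbon. C6-N5 and N8-C3 are triple bonds on the left and ring bonds on the right. Every atom of both molecules stays in the product, `FC(F)(F)Oc1ccc(-[c:3]2[n:8][c:6](C(F)(F)F)[n:5][o:1]2)cc1`, which has lost the formal charges on N5 and O1. What is new in it is a ring of five atoms, running C3, O1, N5, C6, N8, where C3 bears the benzene ring and C6 keeps the trifluoromethyl group.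

Gas phase, electronic energies, barriers from the separated molecules; the geometries come from B3LYP-D3(BJ)/def2-SVP. The barrier of this step: 14.1 kcal/mol at B3LYP/def2-SVP; 9.5 kcal/mol at B3LYP-D3(BJ)/def2-SVP; the move, -4.6 kcal/mol. The 56 steps of its class computed alike show -4.9 kcal/mol in the median for that change, eight of ten between -5.7 kcal/mol and -4.2 kcal/mol: this step lies inside that span. What to allow for on a next step of this class computed alike: 0.8 kcal/mol around the barrier at B3LYP/def2-SVP with the class's median added, as in eight of ten or more of these steps. For this step too the sum came within the allowance: 9.2 kcal/mol, 0.3 kcal/mol from its barrier at B3LYP-D3(BJ)/def2-SVP; with nothing added the two barriers lie 4.6 kcal/mol apart; this step is one of the 56 steps counted.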